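Bonds to track in `COC(OC)[N+:4](=[CH2:3])[B-:2](F)(F)[CH2:5]/[CH:6]=[CH:1]/C>>COC(OC)[N:4]([CH2:3][C@@H:1](C)[CH:6]=[CH2:5])[B:2](F)F`: C1-C3 forms and C5-B2 breaks. Also, C6-C5 rises to a double bond, while C1-C6 and N4-C3 each drop to a single bond.

Reading the left side for my later self: N4 carries the formal plus charge, a double bond to the methylene carbon C3, and the dimethoxymethyl group. B2 carries the formal minus charge, two fluorine atoms, and the chain C5-C6-C1, with a methyl group on C1. On the right, both formal charges are gone, N4 still holds B2, and C1 carries C3, the methyl group and the new vinyl group. Tracing the reacting atoms gives C1, C3, N4, B2, C5 and C6: a ring of six, and the saddle point has it as a chair.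

The step drawn here, read from left to right, is a transfer of the allyl group from boron to the imine carbon within the adduct of an allylborane with an imine, over a ring of six, giving an aminoborane.

Open points: how high is the saddle point of this step? How far does that number move from one kind of energy to the next? And where does the count start?

Convention for these notes: unless the sentence names something else, read every energy as electronic energy at ωB97M-V/def2-TZVP on geometries from B3LYP-D3(BJ)/def2-SVP in the gas phase and every barrier as measured from the reactant at its lowest located minimum.

The saddle point starts my list with a barrier that comes to 5.0 kcal/mol in electronic energy above the reactant at its lowest located minimum at ωB97M-V/def2-TZVP//B3LYP-D3(BJ)/def2-SVP in the gas phase.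

Zero-point energy is the vibrational energy that a molecule keeps in its lowest vibrational state. With that term included, the calculation has a barrier that comes to 5.4 kcal/mol in electronic energy with zero-point energy above the reactant at its lowest located minimum at ωB97M-V/def2-TZVP//B3LYP-D3(BJ)/def2-SVP in the gas phase.

At B3LYP-D3(BJ)/def2-SVP in the gas phase, electronic energy with zero-point energy in place of electronic energy moves the barrier, counted from the reactant at its lowest located minimum, by 0.4 kcal/mol: the two values count as about the same.

Enthalpy is the next entry, with a barrier that comes to 4.6 kcal/mol in enthalpy above the reactant at its lowest located minimum at ωB97M-V/def2-TZVP//B3LYP-D3(BJ)/def2-SVP in the gas phase.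

Then comes free energy, where the step has a barrier that comes to 6.8 kcal/mol in free energy (harmonic, 1 atm) above the reactant at its lowest located minimum at ωB97M-V/def2-TZVP//B3LYP-D3(BJ)/def2-SVP in the gas phase.

At B3LYP-D3(BJ)/def2-SVP in the gas phase, free energy (harmonic, 1 atm) in place of electronic energy raises the barrier, counted from the reactant at its lowest located minimum, by 1.8 kcal/mol.

Now the treatment of low modes: this version has a barrier that comes to 6.3 kcal/mol in free energy (low modes after Grimme, 1 atm) above the reactant at its lowest located minimum at ωB97M-V/def2-TZVP//B3LYP-D3(BJ)/def2-SVP in the gas phase.

The standard state is the last thing to vary. The harmonic treatment there has a barrier that comes to 6.8 kcal/mol in free energy (harmonic, 1 M) above the reactant at its lowest located minimum at ωB97M-V/def2-TZVP//B3LYP-D3(BJ)/def2-SVP in the gas phase.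

The low-mode treatment there has a barrier that comes to 6.3 kcal/mol in free energy (low modes after Grimme, 1 M) above the reactant at its lowest located minimum at ωB97M-V/def2-TZVP//B3LYP-D3(BJ)/def2-SVP in the gas phase.

Now the starting point. Every barrier up to here uses the zero of the convention above. The minimum at the reactant end of the path is a starting point of its own, and counted from it the step has a barrier that comes to 5.0 kcal/mol in electronic energy above the minimum at the reactant end of the path at ωB97M-V/def2-TZVP//B3LYP-D3(BJ)/def2-SVP in the gas phase.

Now the far end of the path.

The step shows a -26.1 kcal/mol reaction energy in electronic energy between the minima at the two ends of the path at B3LYP-D3(BJ)/def2-SVP in the gas phase.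

The step also shows a -28.1 kcal/mol reaction energy in electronic energy between the minima at the two ends of the path at ωB97M-V/def2-TZVP//B3LYP-D3(BJ)/def2-SVP in the gas phase.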